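Problem. For the fragmentation `C=C(C[CH2:5][CH:8]([NH2:7])[NH2:6])C(C)=O>>[NH2+:7]=[C-:8][NH2:6].C=C(C[CH3:5])C(C)=O`, how high is the barrier, and where between the two sides does the transition state lie? Unless something else is named, an energy here is an electronic energy at B3LYP-D3/TZVP in the gas phase, and a barrier is counted from the reactant as the data set optimised it on its own. The RGD1 data set gives the energies, at B3LYP-D3/TZVP; ours, on the set's geometries, are the bond orders and charges, at B3LYP-D3(BJ)/def2-SVP; the set assigned the saddle point to this reaction with a trained classifier, and it reports no path followed from it at a DFT level.

Solution. The drawn structures come first. In the reactant, C8 carries H8, the two amino nitrogens N6 and N7, and the methylene carbon C5 of the chain. On the product side there are two molecules. One holds C8 with N6 and N7 alone, so C8 has two bonding partners where it had four. The other is the enone, in which C5 now carries the former H8 and closes the chain as a methyl group. Three bonds are therefore at stake: C8-C5 breaks, C8-H8 breaks, and C5-H8 forms. The reacting atoms C8, C5 and H8 make up a ring of three atoms at the saddle point. The ketone and the alkene group stand unchanged in both drawings.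

What would one say from the structures alone? The forecaster reasoned that the lone pairs of the two amino groups should support the divalent carbon, so that the back reaction should carry a real barrier of its own. It reasoned that giving up two sigma bonds for one new bond to hydrogen should cost much energy, and that the saddle point should lie above that cost. The forecaster concluded that the geometry would be tight and of middling position. It expected C8-C5 to be stretched beyond a single bond, with H8 roughly between the two carbons and somewhat closer to C8.

The energies are the next question. For the climb the calculation gives a 70.8 kcal/mol barrier in electronic energy at B3LYP-D3/TZVP in the gas phase (above the reactant as the data set optimised it on its own). On the barrier: the blind forecast of 74.0 kcal/mol for the barrier in electronic energy at B3LYP-D3/TZVP in the gas phase (above the reactant as the data set optimised it on its own) was 3.2 kcal/mol too high. Between the two sides the calculation gives a 28.8 kcal/mol reaction energy in electronic energy at B3LYP-D3/TZVP in the gas phase (between the molecules of the two sides, each as the data set optimised it on its own). For the back reaction it gives a 42.0 kcal/mol reverse barrier in electronic energy at B3LYP-D3/TZVP in the gas phase (above the separate products, each as the data set optimised it on its own).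

Now the triangle itself. The saddle point of the calculation has C5-H8 at 1.75 Å and C8-H8 at 1.13 Å and C8-C5 at 2.51 Å at the transition state. On the carbon-carbon distance: the forecast of 2.05 Å for C8-C5 was 0.46 Å too short. On the new bond to hydrogen: the forecast of 1.45 Å for C5-H8 was 0.30 Å too short. Of the two bonds to H8, C8-H8 at the transition state, 1.13 Å, is shorter than C5-H8, 1.75 Å.

How far has each bond changed in this one picture? Here by bond order is meant the Wiberg bond order in the IAO basis, by charge the IAO charge, at B3LYP-D3(BJ)/def2-SVP on the data set's geometries. On the bond between the two carbons: C8-C5 has made 56% of its change in bond order at the transition state. On the two bonds to hydrogen: C8-H8 has made 18% of its change in bond order, and C5-H8 has made 17% of its change in bond order. Of the two breaking bonds, at the transition state, C8-H8 is less advanced than C8-C5, and the bond order of C8-C5 at the transition state, 0.43, is smaller than that of C8-H8, 0.77. The two nitrogens take part as well: the calculation gives a bond order of 1.26 for C8-N7 at the transition state and a bond order of 1.26 for C8-N6. For the charges in the triangle it gives -0.50 e on C5, 0.19 e on H8 and 0.06 e on C8.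

What remains is the position of the saddle point. Over the triangle, the three forming and breaking bonds have made 30% of their change in bond order on average, and the transition state is early. By this average it lies earlier than the middling position that the forecaster expected.

Answer: a barrier of 70.8 kcal/mol in electronic energy at B3LYP-D3/TZVP in the gas phase (above the reactant as the data set optimised it on its own); an early transition state.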